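I start with what is drawn. One partner is ethane, `C[CH3:4]`: C4 is a methyl carbon that carries H4 and the other methyl group. The other partner is `O[C:8](=[O:9])[C-:6]=[NH2+:7]`. Its C6 has a formal negative charge. On one side C6 is doubly bonded to N7, which bears two hydrogens and the formal positive charge. On the other side C6 holds C8, the carbon of a carboxylic acid group, with O9 as the carbonyl oxygen.

Now the product, `C[CH2:4][C:6](=[C:8](O)[OH:9])[NH2:7]`. C4 sits on C6, and the former H4 sits on O9. I go through the bonds one at a time. C4-H4 breaks. C4-C6 forms. O9-H4 forms. C6-N7 drops to a single bond. C8-C6 rises to a double bond. C8-O9 drops to a single bond. The formal charges are gone.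

What does the saddle point look like? Five of the six named atoms form a ring there: C4, H4, O9, C8, C6. N7 stands outside that ring, and so does the changing bond C6-N7.

All this happens in the same step, and an ethane carbon-hydrogen bond has to be given up for it. How high is the barrier? And how does the number depend on the level that is named with it?

I fix the convention before any energy: barriers are counted from the separated molecules; unless something else is named they are given in electronic energy, in the gas phase, at B3LYP-D3(BJ)/def2-SVP. The geometries come from that level, and the other levels are single points on them.

For the step, on the geometries optimised at B3LYP-D3(BJ)/def2-SVP, the saddle point's and those of the minima on both sides, the barrier in electronic energy above the separated molecules in the gas phase comes to 38.9 kcal/mol at B3LYP-D3(BJ)/def2-SVP, 43.9 kcal/mol at B3LYP/def2-SVP and 44.8 kcal/mol at ωB97M-V/def2-TZVP.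

I take the level of the same basis set next: set against B3LYP-D3(BJ)/def2-SVP, B3LYP/def2-SVP//B3LYP-D3(BJ)/def2-SVP raises the barrier, counted from the separated molecules, by 5.0 kcal/mol, both in electronic energy in the gas phase.

Then the remaining level: set against B3LYP-D3(BJ)/def2-SVP, ωB97M-V/def2-TZVP//B3LYP-D3(BJ)/def2-SVP raises the barrier, counted from the separated molecules, by 6.0 kcal/mol, both in electronic energy in the gas phase.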